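`O=[S:2]1(=O)[CH2:9][CH:7]=[CH:6][C@@H:4]1c1cccc(F)c1>>O=[S:2]=O.Fc1cccc(/[CH:4]=[CH:6]\[CH:7]=[CH2:9])c1`

`O=[S:2]1(=O)[CH2:9][CH:7]=[CH:6][C@H:4]1Br>>O=[S:2]=O.Br/[CH:4]=[CH:6]\[CH:7]=[CH2:9]`

The two reactions drawn here belong to one class: read from left to right, each is a cheletropic loss of sulfur dioxide from a 3-sulfolene to a diene.

What stays the same in the 3-fluorophenyl member and the bromo member is the ring: five atoms, S2, C4, C6, C7 and C9 in that order, closed by the bond from C9 back to S2. S2 carries two oxygens, C9 is a methylene carbon, and C7-C6 is the ring double bond. The bond changes are shared as well. Two bonds break, C9-S2 and C4-S2, and S2 leaves with its two oxygens as sulfur dioxide. The four carbons stay joined in one chain: C9-C7 rises to a double bond, C6-C4 rises to a double bond, and C7-C6 drops to a single bond. The one group that differs sits directly on C4, an atom that gives up its bond to S2. In the 3-fluorophenyl member, C4 carries a benzene ring with fluorine meta to the point of attachment; in the bromo member, C4 carries a bromine atom. Each member gives sulfur dioxide and an open-chain diene running from the terminal methylene at C9 to C4, with the group still on C4. As drawn, the group and C7 stand cis across C6-C4.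

Two barriers that lie 1.0 kcal/mol or less apart count as too close to call; the zero of both barriers is the reactant at its lowest located minimum; one set of geometries, from the gas phase, serves both media; the numbers compared are electronic energies at B3LYP-D3(BJ)/def2-SVP.

In the gas phase the barrier is 19.2 kcal/mol for the 3-fluorophenyl member and 21.7 kcal/mol for the bromo member; between the two lies a gap of 2.5 kcal/mol, the 3-fluorophenyl member being the lower.

In a conductor-like polarizable continuum model of toluene, the 3-fluorophenyl member has a barrier of 20.1 kcal/mol and the bromo member one of 22.8 kcal/mol; the 3-fluorophenyl member's is the lower by 2.7 kcal/mol.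

The 3-fluorophenyl member's barrier moves by +0.9 kcal/mol from the gas phase to the conductor-like model of toluene, the bromo member's by +1.1 kcal/mol; with its sign, as the bromo member's barrier less the 3-fluorophenyl member's, the gap reads +2.5 kcal/mol and then +2.7 kcal/mol: a move of 0.2 kcal/mol.

Over 397 counted pairs, made of 293 reactions of this class, a single barrier moves by a median of 0.6 kcal/mol, the gap of a pair by a median of 0.4 kcal/mol, signs left aside; eight of ten gaps stay within 0.8 kcal/mol; among the 225 pairs with a called gap in the gas phase the order is the same in the conductor-like model of toluene for 197, the other way round for none and too close to call for 28; this pair is among those counted.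

As for a further pair of this class, carry the gap over from the gas phase to the conductor-like model of toluene unchanged and allow 0.8 kcal/mol, which covers eight cases of ten; a barrier by itself moves by 0.6 kcal/mol in the median, more than a gap (0.4 kcal/mol) but less than twice as far; these numbers are on the change of medium alone, not on how true the continuum model is.

This pair's gap moves by 0.2 kcal/mol, within the allowance of 0.8 kcal/mol; and the order stands: the lower barrier is the 3-fluorophenyl member's in the gas phase and in the conductor-like model of toluene.

How often such an estimate holds was counted on some computed cases of the class; for further cases it may hold less often.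

B3LYP-D3(BJ)/def2-SVP puts the gas-phase barriers too low: on the same geometries ωB97M-V/def2-TZVP gives 34.7 kcal/mol for the 3-fluorophenyl member and 36.3 kcal/mol for the bromo member.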